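Two molecules go in and one comes out in this step: what can I read from the drawing, and how do I correct a reaction energy for a step like this one?

Let us start with the groups at the reacting atoms, as drawn in `C/[N:4]=[N+:5](\C)[N-:7]C(=O)C(F)(F)F.C=CC[CH:1]=[CH2:2]>>C=CC[C@H:1]1[N:7](C(=O)C(F)(F)F)[N:5](C)[N:4](C)[CH2:2]1`. The first molecule has a chain of three nitrogens: N4 carries a methyl group and is double-bonded to N5, N5 carries a second methyl group and the formal positive charge, and N7 carries the formal negative charge and a trifluoroacetyl group. The second molecule is a diene, a chain of five carbons with a double bond at each end and a methylene group between them. Its labelled double bond is C1-C2: C2 is a terminal methylene end, and C1 carries the allyl group.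

As drawn, from left to right, this step is a 1,3-dipolar cycloaddition of an azimine to an alkene.

The product side holds a single neutral molecule with a five-membered ring made of N4, N5, N7, C1 and C2. Two bonds form: N4-C2 joins the methylated end nitrogen to the unsubstituted alkene carbon, and N7-C1 joins the nitrogen bearing the trifluoroacetyl group to the carbon bearing the allyl group. N4-N5 drops to a single bond, and C2-C1 drops to a single bond. The formal charges on N5 and N7 are gone from the drawing. C2 is now a ring methylene, and C1 is a stereocentre, drawn in one configuration.

Throughout this class two molecules become one; the geometries, the harmonic frequencies and the energies all come from one level, B3LYP-D3(BJ)/def2-SVP in the gas phase; the two reaction energies told here are taken between the separate, relaxed molecules of the two sides, as the product side's energy less the reactant side's; 298.15 K, every species an ideal gas at 1 atm.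

A correction of +19.3 kcal/mol leads from this step's reaction energy of -44.1 kcal/mol in electronic energy to -24.8 kcal/mol in free energy.

The entropy term alone comes to +15.8 kcal/mol: the product is one molecule where two moved and turned freely, and that motion is now vibration; the rest of the correction, +3.5 kcal/mol, is zero-point energy and thermal enthalpy.

Over 22,021 computed steps of every class in which two molecules become one (up to 28 non-hydrogen atoms), +18.1 kcal/mol is the median correction, and from +16.1 kcal/mol to +19.7 kcal/mol lie four in five; where no class is known, add 18.1 kcal/mol to the electronic reaction energy and keep a margin of 2.0 kcal/mol. The margin is too narrow for some kinds of joining, though, whose correction is only about 15 kcal/mol.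

Narrowed to this class (232 counted steps) the median correction is +19.0 kcal/mol and four in five fall between +17.4 kcal/mol and +19.8 kcal/mol; this step's own correction lies inside that range.

The finer rule puts the reaction energy in free energy of a further step of the class at its electronic reaction energy plus 19.0 kcal/mol, margin 1.6 kcal/mol, as far as that range reaches from the median; both margins are on the correction between the two kinds of energy, neither on the level's own error.

Worked on this step, the rule by the count of molecules gives -26.0 kcal/mol; computed: -24.8 kcal/mol; 1.2 kcal/mol apart, inside the count's margin of 2.0 kcal/mol.

The class's rule yields -44.1 kcal/mol plus 19.0 kcal/mol, that is -25.1 kcal/mol, and leaves 0.3 kcal/mol to the computed -24.8 kcal/mol: inside the class's margin of 1.6 kcal/mol; on this step the class's rule is the closer of the two.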